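A: How high is the barrier of this step, and how far does the number differ from one level of theory to the next?

B: Let's begin with the drawing: `Cl[C:8]([CH:3]=[CH2:9])=[CH2:7].Fc1cccc(C[CH:5]=[O:6])c1>>Fc1cccc(C[C@H:5]2[CH2:7][C:8](Cl)=[CH:3][CH2:9][O:6]2)c1`. On the left, chlorine sits on C8, an inner carbon that carries both the methylene end C7 and the vinyl group made of C3 and C9. In the other molecule, the aldehyde carbon C5 is double-bonded to O6, and next to it a methylene group links C5 to the fluorinated benzene ring. On the right, C7-C5 forms and C9-O6 forms, so a ring of six atoms closes, with chlorine still on C8. C8-C3 rises to a double bond. C7-C8 drops to a single bond, C3-C9 drops to a single bond, and C5-O6 drops to a single bond. The step drawn here, read from left to right, is a hetero-Diels-Alder reaction of a diene with a heterodienophile.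

What is open? How high is the saddle point, how much energy separates the two sides, and how far do those numbers differ between levels? The saddle point and the minima on both sides were optimised at B3LYP-D3(BJ)/def2-SVP. At the saddle point the reacting atoms form a ring of six atoms, and the shape is exo. Unless something else is named, barriers are counted from the separated molecules and given in electronic energy, in the gas phase, at B3LYP-D3(BJ)/def2-SVP.

How high is the saddle point, then? The calculation gives a barrier of 17.4 kcal/mol above the separated molecules, in electronic energy at B3LYP-D3(BJ)/def2-SVP in the gas phase. For the two sides of the drawn step, the result is a -29.5 kcal/mol reaction energy between the separate, relaxed molecules of the two sides, in electronic energy at B3LYP-D3(BJ)/def2-SVP in the gas phase.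

Now keep the geometries and the functional and change the basis set, with a single point at B3LYP-D3(BJ)/def2-TZVP. This single point yields a barrier of 21.7 kcal/mol above the separated molecules, in electronic energy at B3LYP-D3(BJ)/def2-TZVP//B3LYP-D3(BJ)/def2-SVP in the gas phase. For the two sides it yields a -22.1 kcal/mol reaction energy between the separate, relaxed molecules of the two sides, in electronic energy at B3LYP-D3(BJ)/def2-TZVP//B3LYP-D3(BJ)/def2-SVP in the gas phase. With B3LYP-D3(BJ)/def2-SVP as the reference, B3LYP-D3(BJ)/def2-TZVP//B3LYP-D3(BJ)/def2-SVP gives a barrier, counted from the separated molecules, that is 4.3 kcal/mol higher, in electronic energy in the gas phase.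

What about another functional with another basis set on those same geometries? Take M06-2X/6-311+G(d,p). Here the calculation arrives at a barrier of 22.4 kcal/mol above the separated molecules, in electronic energy at M06-2X/6-311+G(d,p)//B3LYP-D3(BJ)/def2-SVP in the gas phase. Its figure for the two sides is a -30.6 kcal/mol reaction energy between the separate, relaxed molecules of the two sides, in electronic energy at M06-2X/6-311+G(d,p)//B3LYP-D3(BJ)/def2-SVP in the gas phase. With B3LYP-D3(BJ)/def2-SVP as the reference, M06-2X/6-311+G(d,p)//B3LYP-D3(BJ)/def2-SVP gives a barrier, counted from the separated molecules, that is 5.0 kcal/mol higher, in electronic energy in the gas phase.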